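`C[C:5]1(C)[C:3](=O)[CH:9]=[C:1]1c1ccncc1`

The bonds that change are C3-C5, C3-C9, C1-C5 and C9-C1, and they belong to this reaction: `C[C:5]1(C)[C:3](=O)[CH:9]=[C:1]1c1ccncc1>>C[C:5](C)=[C:1](c1ccncc1)[CH:9]=[C:3]=O`. C3-C5 breaks. It is the one bond on the list that goes, and it is a bond of the ring. C3-C9 rises to a double bond. C1-C5 rises to a double bond as well. C9-C1 drops to a single bond. Nothing new is joined: every pair of atoms on this list is already bonded in the reactant.

What exactly stands where? The reactant `C[C:5]1(C)[C:3](=O)[CH:9]=[C:1]1c1ccncc1` holds a four-membered ring. Its members are C1, C3, C5 and C9. C3 carries the carbonyl oxygen, C5 carries two methyl groups, C9 carries one hydrogen, and C1 carries the pyridyl group. The drawn double bond of the ring joins C9 and C1. In the product `C[C:5](C)=[C:1]([CH:9]=[C:3]=O)c1ccncc1` the ring is gone. The oxygen is double-bonded to C3, and C3 is double-bonded to C9. C5, still with its two methyl groups, is double-bonded to C1, and C1 still carries the pyridyl group.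

The step drawn here, read from left to right, is an electrocyclic ring opening of a cyclobutenone to a vinylketene.

Drawing the two ends settles none of the following. How high is the barrier between them? Where along the path does the transition state lie? How many stages does the path have? Each of these needs a number or a finding from the calculation, and each number needs a convention. One convention has to be known before any height can be read: unless something else is named, an energy here is an electronic energy at B3LYP-D3(BJ)/def2-SVP in the gas phase, and a barrier is counted from the minimum at the reactant end of the path. For the bonds themselves, bond orders are Wiberg bond orders in the IAO basis.

The atoms to look at are C3 and C5, the pair whose bond has to go. 5% into the stretch of the path in which the bonds change, the electronic energy at B3LYP-D3(BJ)/def2-SVP in the gas phase stands at 13.7 kcal/mol above the minimum at the reactant end of the path; C3-C5 is 1.68 Å long (bond order 0.83).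

What has to be known next is the height of the top of the path. A sceptic wants that height at two levels, and the calculation has both. The climb to the transition state comes out as a barrier of 27.7 kcal/mol in electronic energy above the minimum at the reactant end of the path at B3LYP-D3(BJ)/def2-SVP in the gas phase. Beside it stands a barrier of 31.0 kcal/mol in electronic energy above the minimum at the reactant end of the path at ωB97M-V/def2-TZVP//B3LYP-D3(BJ)/def2-SVP in the gas phase.

A height alone leaves the place of the top open. Where is it? The transition state lies at 50% of the stretch of the path in which the bonds change. And how do the bond changes stand at that place? Judged by how far the bond changes have come, the transition state is central. Where does the breaking bond reach the middle of its change? C3-C5 is half changed at 44% of the stretch of the path in which the bonds change. How many stages, then, does the path have? The path runs in one stage.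

One check remains: the same pair of atoms, C3 and C5, looked at once more near the close of the stretch. 97% into the stretch of the path in which the bonds change, the electronic energy at B3LYP-D3(BJ)/def2-SVP in the gas phase stands at 18.2 kcal/mol above the minimum at the reactant end of the path; C3-C5 is 2.54 Å long (bond order 0.09). The point at 97% of that stretch is not the path's end: its energy stands 17.1 kcal/mol above the minimum at the product end of the path. The calculation gives a 1.1 kcal/mol reaction energy in electronic energy between the minima at the two ends of the path at B3LYP-D3(BJ)/def2-SVP in the gas phase.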